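Put an oxygen into the side chain of an alkene ester: what does that do to the barrier for adding diazomethane across the double bond?

Draw the two reactions side by side. In the methoxymethyl member, `C=[N+]=[N-]` meets `C=C(COC)C(=O)OC` and gives `COC[C@@]1(C(=O)OC)CCN=N1`; in the ethyl member, the same diazo partner meets `C=C(CC)C(=O)OC` and gives `CC[C@@]1(C(=O)OC)CCN=N1`. With labels on the reacting atoms, the methoxymethyl reaction is `[CH2:6]=[N+:3]=[N-:8].COC[C:1](C(=O)OC)=[CH2:5]>>COC[C@:1]1(C(=O)OC)[N:8]=[N:3][CH2:6][CH2:5]1`, and the ethyl reaction carries the same labels. The diazo carbon C6 bonds to the methylene end of the alkene, C5, and the terminal nitrogen N8 bonds to C1, the alkene carbon that holds the ester group. Two bonds form, C6-C5 and N8-C1, and a five-membered ring closes, made up of C1, C5, C6, N3 and N8. C5-C1 drops to a single bond and C6-N3 drops to a single bond.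

The varied group also sits on C1, an atom that gains a bond. The methylene attached to C1 is the same in both members. Beyond it, the ethyl group ends in a methyl, while the methoxymethyl group has an oxygen between that methylene and its methyl. Everything else is identical.

Does the oxygen change the barrier, and by how much? Does N8-C1, the new bond at the changed carbon, stand any differently at the transition state? Does C6-C5, at the other end of the alkene, respond too? And does the energy of the finished ring change?

As for the energies, barriers are counted from the separated molecules; unless something else is named they are given in electronic energy, in the gas phase, at ωB97M-V/def2-TZVP//B3LYP-D3(BJ)/def2-SVP. For this pair, from the ethyl member to the methoxymethyl member the barrier in electronic energy above the separated molecules at ωB97M-V/def2-TZVP//B3LYP-D3(BJ)/def2-SVP in the gas phase goes down by 1.6 kcal/mol, from 10.5 kcal/mol to 8.9 kcal/mol.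

Now to the transition state of each member, with its ring of five reacting atoms; the ester carbonyl group is s-cis to the reacting C5-C1 double bond in both. By bond order is meant the Wiberg bond order in the IAO basis, at B3LYP-D3(BJ)/def2-SVP. Start at C1, where the group was changed, with N8-C1, and then go on to C6-C5 at the methylene end. The two members are about the same in the C6-C5 distance, the N8-C1 distance, the mean share of their change in bond order that the two forming bonds have made and the synchronicity, all at the transition state. Within the one member, at the transition state of the methoxymethyl member, N8-C1 is less advanced than C6-C5. Along the reaction path, the transition state is early in both members.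

With the ring closed and the molecules relaxed, the reaction energy in electronic energy between the separate, relaxed molecules of the two sides at ωB97M-V/def2-TZVP//B3LYP-D3(BJ)/def2-SVP in the gas phase for the ethyl member, -38.0 kcal/mol, and that for the methoxymethyl member, -38.1 kcal/mol, are about the same.

Back at the barrier, the barrier in electronic energy above the separated molecules at B3LYP-D3(BJ)/def2-SVP in the gas phase for the methoxymethyl member, 5.1 kcal/mol, is lower than that for the ethyl member, 6.7 kcal/mol.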